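`C[N:3]([CH2:9][CH:7]=[CH2:4])[C:5](C1CCC1)=[CH2:6]`

The ring of six reacting atoms runs through N3, C5, C6, C4, C7 and C9 in `C[N:3]([CH2:9][CH:7]=[CH2:4])[C:5](C1CCC1)=[CH2:6]>>C/[N:3]=[C:5](\C1CCC1)[CH2:6][CH2:4][CH:7]=[CH2:9]`. The reactant is a tertiary amine. N3 bears a methyl group, the carbon C5 and the methylene carbon C9 of an allyl group. Within that allyl group, C9 is singly bonded to C7, and C7 is double-bonded to the terminal methylene carbon C4. C5 carries a cyclobutyl group and is double-bonded to a second terminal methylene carbon, C6. C6 and C4 carry hydrogen atoms and no other group, and C7 bears one hydrogen. The two terminal methylene carbons join as the new bond C6-C4 forms, and N3-C9 breaks in the same step, detaching the allyl group from nitrogen. C5-N3 rises to a double bond and C6-C5 drops to a single bond; C9-C7 rises to a double bond and C7-C4 drops to a single bond. The product is an imine: N3 now bears the methyl group and C5 alone, C6 and C4 are joined methylene carbons in a chain from C5, and C9 is the terminal methylene carbon of the new alkene. The numbers of 30 reactions of our own computing, each, as drawn, a Claisen-type [3,3]-sigmatropic rearrangement of an allyl vinyl or allyl aryl ether, sulfide or amine, stand together on a card (a summary in numbers, counted over reactions of one class) of this reaction's class; they all start from an N-allyl-N-methyl enamine with a group on the vinyl carbon that bears nitrogen; the card takes, of each reaction, the path that passes through a chair-shaped saddle point and forms the new stereogenic double bond in the (Z) form. Energies are electronic energies at ωB97M-V/def2-TZVP//B3LYP-D3(BJ)/def2-SVP in the gas phase; a barrier counts from the minimum at the reactant end of the path. From 32.8 kcal/mol to 39.0 kcal/mol run the middle eight tenths of the card's barriers; the median of all is 34.9 kcal/mol. As an estimate for a member left out, the median of the others has a mean absolute error of 2.3 kcal/mol; for 53% of the members it lies within two kcal/mol. For this reaction the estimate, the median of the other members, is 34.8 kcal/mol. For this reaction the calculation gives a barrier of 39.3 kcal/mol. Among the card's barriers this one lies over the upper end of the span that holds eight of ten. Estimate and calculation lie 4.5 kcal/mol apart, the estimate too low; on the mean the card errs by 2.3 kcal/mol, so this miss is the larger. At the saddle point, for C6-C4 eight of ten of the card's reactions have 2.08 Å to 2.20 Å, the card estimates 2.17 Å, and the calculation gives 2.17 Å; for N3-C9 eight of ten of the card's reactions have 1.90 Å to 1.97 Å, the card estimates 1.94 Å, and the calculation gives 1.94 Å.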